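Start with what hangs on the reacting atoms in `Fc1ccccc1[C:1]#[N+:3][S-:6].COC(=O)[CH:5]=[CH2:9]>>COC(=O)[C@@H:5]1[S:6][N:3]=[C:1](c2ccccc2F)[CH2:9]1`. On the left, C1 carries an aromatic ring with a fluorine on the ring carbon next to the one bonded to C1: an ortho-fluorophenyl group. C1 is one end of a chain of three atoms, C1, N3 and S6. As drawn, C1 is triply bonded to N3, N3 has a formal plus charge, and S6 has a formal minus charge and sits at the free end of the chain, with nothing else on it. The second molecule is methyl acrylate. Its C5 carries one hydrogen and the methyl ester group, with the ester's carbonyl carbon bonded straight to C5. Its C9 is the bare methylene end, with two hydrogens and no other group.

The step drawn here, read from left to right, is a 1,3-dipolar cycloaddition of a nitrile sulfide to an alkene.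

Now the bookkeeping, read off both sides. Two bonds form. C1-C9 is a new bond that joins the aryl-bearing carbon to the methylene end. S6-C5 is a new bond that joins the sulfur to the ester-bearing carbon. C1-N3 goes from triple as drawn to double. C9-C5 drops to a single bond. The product is a five-membered ring with one sulfur, one nitrogen and three carbons, and it carries no formal charges. Walking round it from the ester-bearing carbon gives C5, S6, N3, C1, C9 and back to C5. The aryl group stays on C1, which is now double-bonded to N3 and single-bonded to C9. The ester stays on C5, which now has four different neighbours: hydrogen, the carbonyl carbon, S6 and C9. The product is drawn with one configuration at that carbon. C9 ends up as a ring methylene between C1 and C5. No bond inside the aromatic ring or the ester group changes, and the fluorine stays where it was.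

A bond's progress is the share made of its change in Wiberg bond order from end to end of the path; the energies, electronic, in the gas phase, at B3LYP-D3(BJ)/def2-SVP, count from the complex of the two partners. 12.2 kcal/mol up to the saddle point, -30.2 kcal/mol from end to end of the path. At the saddle point C1-C9 measures 2.24 Å (bond order 0.29) and S6-C5 measures 2.78 Å (bond order 0.21). At the saddle point the two forming bonds have come 26% of their way on the mean; its class, 410 steps computed alike, has a median of 27%, with eight of ten from 22% to 32%: this step lies inside that span. Cut in two at their median reaction energy, -33.6 kcal/mol, these steps part so: the more downhill half has its saddle points at a median of 26%, the other half at 29%: in this class the bonds have come less far at the saddle points of the more downhill steps; this step is of the less downhill half. Beside two other classes computed alike, from the most downhill on, each with its median reaction energy and the median of how far the bonds have come at its saddle points: this step's own class, 410 steps: -33.6 kcal/mol, 27%; 165 steps of the kind a hetero-Diels-Alder reaction of a heterodiene with an alkene: -29.0 kcal/mol, 35%; 284 steps of the kind a four-electron ring opening of a 1-azetine: -6.2 kcal/mol, 46%. Eight of ten or more of the steps of this step's class keep within 5 points of its median; allow for as much on a next step of the class; less far the more downhill that next step is. On the same geometries the more reliable ωB97M-V/def2-TZVP gives this step a reaction energy of -40.9 kcal/mol. At ωB97M-V/def2-TZVP the median reaction energy for this step's class would be about -44 kcal/mol in place of -33.6 kcal/mol.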